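`[CH2:6]=[N+:5]=[N-:1].C1CC[C:3](C2OCCO2)=[CH:7]C1`

Five atoms, C6, N5, N1, C3 and C7, make up the ring in which the bonds change at the saddle point of this step: `[CH2:6]=[N+:5]=[N-:1].C1CC[C:3](C2OCCO2)=[CH:7]C1>>C1CC[C@:3]2(C3OCCO3)[N:1]=[N:5][CH2:6][C@@H:7]2C1`. The step drawn here, read from left to right, is a 1,3-dipolar cycloaddition of a diazo compound to an alkene. C6 is the carbon end of the diazo group and N1 is its terminal nitrogen. C3 and C7 are the alkene carbons, and C3 carries a five-membered ring with two oxygen atoms. Two new bonds are needed: C6-C7 forms, and N1-C3 forms. C6-N5 drops to a single bond, and C7-C3 drops to a single bond.

What has to be known before any barrier means something? The level behind it. The saddle point and the minima on both sides were optimised at B3LYP-D3(BJ)/def2-SVP, and every other level here is a single point on those geometries. How high is the barrier at the geometry's own level? What does each other level give, and by how much does each number differ from that one?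

The convention comes next: unless something else is named, barriers are counted from the separated molecules and given in electronic energy, in the gas phase, at B3LYP-D3(BJ)/def2-SVP. The calculation finds a barrier that comes to 14.5 kcal/mol above the separated molecules, in electronic energy at B3LYP-D3(BJ)/def2-SVP in the gas phase. What remains with the dispersion term left out? That single point yields a barrier that comes to 22.2 kcal/mol above the separated molecules, in electronic energy at B3LYP/def2-SVP//B3LYP-D3(BJ)/def2-SVP in the gas phase. What does a change of basis set alone give? Here the answer is a barrier that comes to 17.3 kcal/mol above the separated molecules, in electronic energy at B3LYP-D3(BJ)/def2-TZVP//B3LYP-D3(BJ)/def2-SVP in the gas phase. Two further levels remain to be asked, each with a functional of its own. One of them has a barrier that comes to 16.4 kcal/mol above the separated molecules, in electronic energy at PBE0-D3(BJ)/def2-TZVP//B3LYP-D3(BJ)/def2-SVP in the gas phase. The other brings a barrier that comes to 17.2 kcal/mol above the separated molecules, in electronic energy at M06-2X/6-311+G(d,p)//B3LYP-D3(BJ)/def2-SVP in the gas phase.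

What about the two ends of the step, the product against the separated reactants? The geometry's own level has a -34.7 kcal/mol reaction energy between the separate, relaxed molecules of the two sides, in electronic energy at B3LYP-D3(BJ)/def2-SVP in the gas phase. The single point that leaves out the dispersion term has a -26.1 kcal/mol reaction energy between the separate, relaxed molecules of the two sides, in electronic energy at B3LYP/def2-SVP//B3LYP-D3(BJ)/def2-SVP in the gas phase. With the change of basis set alone comes a -28.7 kcal/mol reaction energy between the separate, relaxed molecules of the two sides, in electronic energy at B3LYP-D3(BJ)/def2-TZVP//B3LYP-D3(BJ)/def2-SVP in the gas phase. The two remaining levels bring a -38.2 kcal/mol reaction energy between the separate, relaxed molecules of the two sides, in electronic energy at PBE0-D3(BJ)/def2-TZVP//B3LYP-D3(BJ)/def2-SVP in the gas phase and a -39.7 kcal/mol reaction energy between the separate, relaxed molecules of the two sides, in electronic energy at M06-2X/6-311+G(d,p)//B3LYP-D3(BJ)/def2-SVP in the gas phase.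

Only now can the differences be asked for, in the same order. What does the dispersion term do? At B3LYP-D3(BJ)/def2-SVP, in electronic energy, the D3(BJ) dispersion term lowers the barrier, counted from the separated molecules, by 7.7 kcal/mol. And the basis set? In electronic energy in the gas phase, the change from B3LYP-D3(BJ)/def2-SVP to B3LYP-D3(BJ)/def2-TZVP//B3LYP-D3(BJ)/def2-SVP raises the barrier, counted from the separated molecules, by 2.8 kcal/mol. For the next level, in electronic energy in the gas phase, the change from B3LYP-D3(BJ)/def2-SVP to PBE0-D3(BJ)/def2-TZVP//B3LYP-D3(BJ)/def2-SVP raises the barrier, counted from the separated molecules, by 1.9 kcal/mol. And for the remaining level, in electronic energy in the gas phase, the change from B3LYP-D3(BJ)/def2-SVP to M06-2X/6-311+G(d,p)//B3LYP-D3(BJ)/def2-SVP raises the barrier, counted from the separated molecules, by 2.7 kcal/mol.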